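`COC(=O)Cc1ccc[n:6]c1.C[C:3](=[O:1])[O:4][OH:8]`

Four bonds to track, N6-O8, H8-O1, O8-H8 and O8-O4, in this step: `COC(=O)Cc1ccc[n:6]c1.C[C:3](=[O:1])[O:4][OH:8]>>COC(=O)Cc1ccc[n+:6]([O-:8])c1.C[C:3]([OH:1])=[O:4]`. The step drawn here, read from left to right, is an oxidation of a pyridine at nitrogen to its N-oxide by a peracid.

Left side, two molecules. The substrate is a pyridine ring with N6 as its one ring nitrogen. N6 has two ring carbons as neighbours, each carrying a hydrogen, and as drawn it bears no formal charge. Next but one round the ring from N6 is the carbon with the side chain: a methylene, then the carbonyl carbon of a methyl ester. The partner is peracetic acid. C3 carries a methyl group, a double bond to O1 and a single bond to O4. O4 is tied to O8, and O8 ends the chain with H8. Of the three oxygens in this molecule, O8 is the one that ends up on the ring.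

Right side, again two molecules. O8 passes from O4 to N6: O8-O4 breaks and N6-O8 forms. In the oxidised pyridine N6 has three neighbours, the two ring carbons and O8, and carries a formal positive charge. O8 is bound to N6 alone and carries a formal negative charge. The other product is acetic acid. H8 passes from O8 to O1, the oxygen that was double-bonded to C3: O8-H8 breaks and H8-O1 forms. At C3, C3-O1 drops to a single bond and O4-C3 rises to a double bond. O1 is now the hydroxyl oxygen of the acid and O4 its carbonyl oxygen.

Reaction energies are differences between the separate, relaxed molecules of the two sides; the comparison is of electronic energies in the gas phase; both levels are run on one set of geometries, from B3LYP-D3(BJ)/def2-SVP. For this step the calculation gives a reaction energy of -25.5 kcal/mol at B3LYP-D3(BJ)/def2-SVP and of -21.7 kcal/mol at ωB97M-V/def2-TZVP, a shift of +3.8 kcal/mol. Within the class, over 58 counted steps, the shift has its median at +4.1 kcal/mol; +3.8 kcal/mol to +5.0 kcal/mol holds eight of ten; this step, one of those counted, lies at the lower end of that span. For a further step in this class, the reaction energy at ωB97M-V/def2-TZVP is estimated as the one at B3LYP-D3(BJ)/def2-SVP plus 4.1 kcal/mol, allowing 0.9 kcal/mol (how far that span reaches from its median); it is the shift's spread that the margin measures: how near either level comes to the true value is another matter. Worked on this step, -25.5 kcal/mol plus 4.1 kcal/mol makes -21.4 kcal/mol; the calculation at ωB97M-V/def2-TZVP has -21.7 kcal/mol; the difference, 0.3 kcal/mol, is inside the margin; taken over unchanged, the value at B3LYP-D3(BJ)/def2-SVP would lie 3.8 kcal/mol from the one at ωB97M-V/def2-TZVP.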